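In `N#Cc1ccc([C:2]2=[CH:3][CH:6]=[CH:9][C@@H:1]2[SiH3:7])cc1>>N#Cc1ccc([C@@:2]2([SiH3:7])[CH:3]=[CH:6][CH:9]=[CH:1]2)cc1`, Si7-C2 forms. Si7-C1 breaks. The step drawn here, read from left to right, is a [1,5]-sigmatropic shift of a silyl group around a cyclopentadiene ring. The reactant `N#Cc1ccc([C:2]2=[CH:3][CH:6]=[CH:9][C@@H:1]2[SiH3:7])cc1` is built on a ring of five carbon atoms, C1, C2, C3, C6 and C9, with C1 as its one saturated member. C1 carries a hydrogen atom and the silyl group, whose silicon is Si7, and it is drawn with a defined configuration. Its neighbours in the ring are C2 and C9. C2 carries the aromatic substituent, a benzene ring with a cyano group para to the point of attachment, and it stands in a double bond to C3. Another ring double bond joins C6 and C9, and C3-C6 is the single bond between the two. The carbon that receives the silyl group is therefore directly bonded to the carbon that gives it up. Four ring bonds change in the same step as the two bonds at silicon. C1-C9 rises to a double bond, and C3-C6 rises to a double bond. C2-C3 drops to a single bond, and C6-C9 drops to a single bond. C3, C6 and C9 each carry one hydrogen atom on both sides of the reaction, and the three hydrogen atoms on Si7 stay in place. In the product `N#Cc1ccc([C:2]2([SiH3:7])[CH:3]=[CH:6][CH:9]=[CH:1]2)cc1`, C2 is the saturated ring carbon and bears both the silyl group and the aromatic substituent, while C1 bears a hydrogen atom as its one substituent and belongs to the new double bond to C9. Counted from the reactant at its lowest located minimum: electronic energies, gas phase, geometries from B3LYP-D3(BJ)/def2-SVP throughout. 17.4 kcal/mol at B3LYP-D3(BJ)/def2-SVP, 17.0 kcal/mol at B3LYP-D3(BJ)/def2-TZVP: this step's barrier moves by -0.4 kcal/mol between the two. Of its class 212 steps are computed alike: for them that move has a median of -0.1 kcal/mol, and eight of ten lie between -0.5 kcal/mol and +0.3 kcal/mol: this step lies inside that span. Between B3LYP-D3(BJ)/def2-SVP and B3LYP-D3(BJ)/def2-TZVP the class's median move is small, -0.1 kcal/mol: on a next step of this class computed alike it is the allowance that counts: 0.4 kcal/mol around the barrier at B3LYP-D3(BJ)/def2-SVP with the median added, as in eight of ten or more of these steps. Tried on this step: 17.3 kcal/mol expected, 17.0 kcal/mol found at B3LYP-D3(BJ)/def2-TZVP: off by 0.3 kcal/mol, inside the allowance.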